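`C[Si](C)(C)O[C:5](=[CH2:4])[CH2:6][S:3][C:7]#[N:8]>>C[Si](C)(C)O[C:5]([CH2:4][N:8]=[C:7]=[S:3])=[CH2:6]`

`C[C:5](=[CH2:4])[CH2:6][S:3][C:7]#[N:8]>>C[C:5]([CH2:4][N:8]=[C:7]=[S:3])=[CH2:6]`

Read from left to right, both reactions drawn here are of one class: each is a [3,3]-sigmatropic rearrangement of an allylic cyanate or thiocyanate to an isocyanate or isothiocyanate.

The working part is the same in the trimethylsiloxy member and the methyl member: a thiocyanate group on an allyl frame. C4 is a terminal methylene, double-bonded to C5. C5 also carries C6, a methylene bonded to the sulfur S3. S3 is bonded to C7, the carbon of the cyano group, which ends in the nitrogen N8. In both reactions N8-C4 forms and S3-C6 breaks. C5-C4 drops to a single bond, C6-C5 rises to a double bond, C7-S3 rises to a double bond, and the triple bond N8-C7 ends up as a double bond. At the transition state the reacting atoms form a ring of six atoms: C4, C5, C6, S3, C7 and N8.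

The one change is the group on C5. In the trimethylsiloxy member, C5 carries an oxygen bonded to a silicon with three methyl groups; in the methyl member, it carries a methyl group. That group sits right next to C4 and C6, the two carbons where a bond forms and a bond breaks. Each product is an isothiocyanate: N8 sits on C4, N8 and S3 are both double-bonded to C7, and C6 is the new terminal methylene.

Both kinds of energy rest on the geometries computed at B3LYP-D3(BJ)/def2-SVP, and the harmonic frequencies are computed there too; two barriers that lie 1.0 kcal/mol or less apart count as too close to call; both members' barriers are counted from the reactant at its lowest located minimum; the level and the medium stay the same throughout: B3LYP-D3(BJ)/def2-SVP, in the gas phase; 298.15 K and 1 atm, ideal gas, are the conditions of the free energies.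

In electronic energy, the trimethylsiloxy member has a barrier of 20.6 kcal/mol and the methyl member one of 19.3 kcal/mol; the methyl member's is the lower by 1.3 kcal/mol.

In free energy the calculation gives 21.2 kcal/mol for the trimethylsiloxy member and 19.6 kcal/mol for the methyl member, a gap of 1.6 kcal/mol with the methyl member as the lower.

Going from electronic energy to free energy, the barrier of the trimethylsiloxy member moves by +0.6 kcal/mol, that of the methyl member by +0.3 kcal/mol; the gap, the methyl member's barrier less the trimethylsiloxy member's, goes from -1.3 kcal/mol to -1.6 kcal/mol: a move of 0.3 kcal/mol.

Over 209 counted pairs, made of 152 reactions of this class, the median size of a barrier's move is 0.6 kcal/mol, that of a gap's move 0.4 kcal/mol; 1.1 kcal/mol or less is the move of eight gaps in ten; counted over the 143 pairs whose gap is called in electronic energy: the same order in free energy in 127, the other order in none, too close to call in 16; the count takes in this pair too.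

With a further pair of the class in view, the gap in electronic energy carries over to free energy as it is, within 1.1 kcal/mol in eight cases of ten; the barriers themselves move somewhat further: 0.6 kcal/mol in the median against 0.4 kcal/mol, less than twice as far; what is counted is what the change of the kind of energy does to a pair's gap, not the error of the harmonic treatment.

The gap of this pair moves by 0.3 kcal/mol, which lies within the 1.1 kcal/mol that covers eight cases of ten; and the order stands: the lower barrier is the methyl member's in electronic energy and in free energy.

How often such an estimate holds was counted on some computed cases of the class; for further cases it may hold less often.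

Outside that comparison, on the same geometries, the more reliable ωB97M-V/def2-TZVP gives electronic barriers of 29.6 kcal/mol for the trimethylsiloxy member and 27.4 kcal/mol for the methyl member.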